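`Br[C:9]([CH:6]=[CH2:8])=[CH2:2].Fc1ccc(C[CH:7]=[O:1])cc1`

One position varies in this series, C9, and four groups are tried on it: bromo, methyl, fluoro and trifluoromethyl. Before any claim about them, what exactly is reacting? The bromo member as drawn is `Br[C:9]([CH:6]=[CH2:8])=[CH2:2].Fc1ccc(C[CH:7]=[O:1])cc1>>Fc1ccc(C[C@H:7]2[CH2:8][CH:6]=[C:9](Br)[CH2:2][O:1]2)cc1`. The other three dienes are `C=CC(=C)C`, `C=CC(=C)F` and `C=CC(=C)C(F)(F)F`, and each meets the same aldehyde, `O=CCc1ccc(F)cc1`.

What do all four share? Two bonds form, C8-C7 and C2-O1, and the reacting atoms form a ring of six atoms: O1, C2, C9, C6, C8 and C7. Reading the product against the starting materials, C6-C9 rises to a double bond, while C8-C6 drops to a single bond, as do C9-C2 and C7-O1. These changes are the same in every member as drawn.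

Where, then, does the difference sit? C9 is an inner atom of the diene, bonded to C2 and C6. The varied group therefore stands directly beside C2, which takes a new bond to O1, and two bonds from C8, which takes the new bond to C7. In the product the group remains on C9, at one end of the new double bond. The drawings also allow one grouping: bromo and fluoro attach a halogen atom to C9, whereas methyl and trifluoromethyl attach a carbon atom there. Does that grouping say anything about the energies? That has to be tested, and a test needs numbers.

A number needs its terms named. The setting, unless another is named: electronic energy, ωB97M-V/def2-TZVP//B3LYP-D3(BJ)/def2-SVP, the gas phase, with a barrier measured from the separated molecules.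

The obvious thing to establish is how high each barrier stands. The calculation lines the four up in rising order of the barrier in electronic energy above the separated molecules at ωB97M-V/def2-TZVP//B3LYP-D3(BJ)/def2-SVP in the gas phase: the trifluoromethyl member, 21.7 kcal/mol; the methyl member, 24.8 kcal/mol, and the bromo member, 25.0 kcal/mol, about the same; the fluoro member, 27.6 kcal/mol. Between them lies a range of 5.9 kcal/mol between the lowest and the highest value of the barrier in electronic energy above the separated molecules at ωB97M-V/def2-TZVP//B3LYP-D3(BJ)/def2-SVP in the gas phase in the series.

A ranking is only a ranking, and a careful reader wants to see what else changes from group to group. One quantity at a time, then, beginning with the energy of the whole reaction. The four reaction energies stand in rising order of the reaction energy in electronic energy between the separate, relaxed molecules of the two sides at ωB97M-V/def2-TZVP//B3LYP-D3(BJ)/def2-SVP in the gas phase: the trifluoromethyl member, -31.0 kcal/mol; the bromo member, -29.6 kcal/mol, and the methyl member, -29.1 kcal/mol, about the same; the fluoro member, -27.1 kcal/mol.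

Does the reaction energy go along with the barrier here?

Among the four members, in every pair that differs in both, the lower barrier in electronic energy above the separated molecules at ωB97M-V/def2-TZVP//B3LYP-D3(BJ)/def2-SVP in the gas phase goes with the lower reaction energy between the separate, relaxed molecules of the two sides.

Next comes the saddle point itself, and a definition is owed before anything is said about it. By bond order is meant the Wiberg bond order in the IAO basis, by charge the IAO charge, at B3LYP-D3(BJ)/def2-SVP.

How long are the two new bonds at that point? The optimised structures have 2.04 Å for C8-C7 and 2.03 Å for C2-O1 at the transition state of the bromo member, and 2.01 Å for C8-C7 and 2.08 Å for C2-O1 at the transition state of the methyl member. Beside these stand 2.01 Å for C8-C7 and 2.06 Å for C2-O1 at the transition state of the fluoro member, and 2.07 Å for C8-C7 and 1.96 Å for C2-O1 at the transition state of the trifluoromethyl member.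

Which of the two new bonds has come further in the methyl member? At the transition state of the methyl member, C8-C7 is further along than C2-O1. And where on the path does the saddle point lie in the series as a whole? The transition state is central in all four members.

One atom is still worth asking about: C2, the end of the diene that takes the oxygen and the neighbour of the varied group. What charge does it carry in each member? The computed values stand in rising order of the charge on C2 at the transition state: the fluoro member, -0.17 e; the methyl member, -0.14 e, and the bromo member, -0.13 e, and the trifluoromethyl member, -0.12 e, about the same.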